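`[CH:9]#[N+:6][CH2-:8].C[C:3](C=O)=[CH2:1]>>C[C@:3]1(C=O)[CH2:8][N:6]=[CH:9][CH2:1]1`

`[CH:9]#[N+:6][CH2-:8].C[C:3](C(F)(F)F)=[CH2:1]>>C[C@:3]1(C(F)(F)F)[CH2:8][N:6]=[CH:9][CH2:1]1`

The two reactions shown share their class: either one, taken from left to right as drawn, is a 1,3-dipolar cycloaddition of a nitrile ylide to an alkene.

One group separates the two reactions: where the formyl member carries a formyl group, the trifluoromethyl member carries a trifluoromethyl group. In each, the left-hand side holds two molecules. One is common to both members: a chain of C9, N6 and C8, with a triple bond from C9 to N6, a positive charge on N6 and a negative charge on C8. The other is the alkene, with a double bond from C1, a methylene end, to C3; C3 also bears a methyl group and the changed group. The right-hand side holds one molecule with a five-membered ring and no formal charges. Reading round that ring gives C3, C8, N6, C9, C1 and back to C3. Two bonds are new on the right-hand side: C9-C1 forms, and C8-C3 forms. C1-C3 drops to a single bond, and the link between C9 and N6 is a double bond there. No bond is gone outright. The changed group sits directly on C3 on both sides of each reaction: on the left on a carbon of the double bond, on the right on a ring carbon at one end of the new bond C8-C3.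

Which member has the lower, that is the more negative, reaction energy is said only for differences above 1.0 kcal/mol; for both members the reaction energy is taken between the separate, relaxed molecules of the two sides, right-hand side less left-hand side; neither the level nor the medium changes: each number is a reaction energy at B3LYP-D3(BJ)/def2-SVP in the gas phase; neither kind of energy has structures of its own: structures and harmonic frequencies are those of B3LYP-D3(BJ)/def2-SVP; the conditions behind a free energy are an ideal gas at 1 atm for each molecule, and 298.15 K; both reactions join two molecules into one; the entropy lost with the free motion of two molecules enters only the free energy, with a plus sign.

In electronic energy the formyl member shows a reaction energy of -65.7 kcal/mol, the trifluoromethyl member one of -72.3 kcal/mol; the trifluoromethyl member's reaction energy is the lower of the two, by 6.6 kcal/mol.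

For the reaction energy in free energy the calculation returns -46.9 kcal/mol for the formyl member and -52.7 kcal/mol for the trifluoromethyl member; the two differ by 5.8 kcal/mol, with the trifluoromethyl member the lower.

The difference, the trifluoromethyl member's reaction energy less the formyl member's, is itself a reaction energy: that of a formal exchange, the trifluoromethyl member's reaction run forwards and the formyl member's run backwards.

The step from electronic energy to free energy changes the reaction energy of the formyl member by +18.8 kcal/mol and that of the trifluoromethyl member by +19.6 kcal/mol; the difference was -6.6 kcal/mol and becomes -5.8 kcal/mol: a change of 0.8 kcal/mol.

The count for this class covers 149 pairs built from 176 reactions: one reaction energy shifts by 19.3 kcal/mol and a pair's difference by 0.6 kcal/mol (median sizes); in eight pairs out of ten the difference changes by 1.0 kcal/mol at most; a lower member can be named in electronic energy in 115 pairs: in free energy the same member is lower in 103, the other in none, and the call is too close in 12; that count includes this pair.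

If the pair is a new one of this class, carry the difference in electronic energy over unchanged; eight times out of ten the difference in free energy lies within 1.0 kcal/mol of that; of the 115 ranked pairs the ranking survives in 103; single reaction energies are shifted at least twice as much, 19.3 kcal/mol against 0.6 kcal/mol in the median; the counts compare one setting with the other and give no verdict on the harmonic treatment.

This pair: a change of 0.8 kcal/mol in the difference, within the 1.0 kcal/mol that covers eight pairs in ten; the ranking is the same both times: the trifluoromethyl member lies lower in electronic energy and in free energy.

How often such an estimate holds was counted on some computed cases of the class; for further cases it may hold less often.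

On the same geometries the more reliable ωB97M-V/def2-TZVP gives electronic reaction energies of -72.7 kcal/mol for the formyl member and -78.5 kcal/mol for the trifluoromethyl member.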